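`CC(=O)c1cn[c:3]([N:9]=[N+:6]=[N-:4])[n:1]c1`

Study notes, azide on the acetylpyrimidine. Start with what hangs on the reacting atoms. C3 is a carbon of a six-membered ring and stands between two ring nitrogens, one of which is N1. C3 carries the azide chain: N9 is bonded to C3, N6 is the middle atom and N4 is the free end. N1 carries no substituent. An acetyl group sits on the ring carbon opposite C3.

The step as drawn: `CC(=O)c1cn[c:3]([N:9]=[N+:6]=[N-:4])[n:1]c1>>CC(=O)c1cn[c:3]2[n:9][n:6][n:4][n:1]2c1`

The step drawn here, read from left to right, is an azide-tetrazole ring closure.

Now compare the two sides. The free end of the chain has to reach the ring nitrogen, so N1-N4 forms. Nothing breaks. The product has a five-membered ring fused to the six-membered ring. Two more bonds are worth watching, C3-N9 and N6-N4.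

From the structures one would expect three costs on the way up: bending the azide chain, bringing two repelling nitrogens into bonding range, and disturbing the pyrimidine ring. The forecaster reasoned that the acetyl group would pull electron density out of the ring and weaken N1 as a donor. It thought the second ring nitrogen would draw density from N1 as well. The forecaster concluded that the closure should be somewhat harder than in an unsubstituted azidopyrimidine. The forecaster pictured the forming bond as still fairly long at the transition state.

On to the transition state. How far apart are the two nitrogens there? The optimised structure has N1-N4 measuring 1.94 Å at the transition state, set against N1-N4 measuring 1.35 Å at the product end of the path. The blind forecast of 1.95 Å for N1-N4 at the transition state was 0.01 Å too long, which counts as a hit.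

How far has each bond come? A note for the numbers ahead: by bond order is meant the Wiberg bond order in the IAO basis, by charge the IAO charge, at B3LYP-D3(BJ)/def2-SVP. The saddle point has N1-N4 with a bond order of 0.47 at the transition state, C3-N9 with a bond order of 1.24 and N6-N4 with a bond order of 2.10. N1-N4 has made 39% of its change in bond order. The transition state is early, and the path runs in one stage.

Next question: how high is the climb? Before any energy, a note to self: what follows is electronic energy with zero-point energy at M06-2X/def2-TZVP on geometries from B3LYP-D3(BJ)/def2-SVP in the gas phase wherever nothing else is named, with each barrier counted from the minimum at the reactant end of the path. The closure costs a barrier of 26.9 kcal/mol in electronic energy with zero-point energy above the minimum at the reactant end of the path at M06-2X/def2-TZVP//B3LYP-D3(BJ)/def2-SVP in the gas phase. The blind forecast of 22.0 kcal/mol for the barrier in electronic energy with zero-point energy above the minimum at the reactant end of the path at M06-2X/def2-TZVP//B3LYP-D3(BJ)/def2-SVP in the gas phase was 4.9 kcal/mol too low.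

And where does the step end? The ring-closed product comes with a reaction energy in electronic energy with zero-point energy between the minima at the two ends of the path at M06-2X/def2-TZVP//B3LYP-D3(BJ)/def2-SVP in the gas phase that comes to 4.9 kcal/mol.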